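`O(C[CH:6]=[CH2:7])c1[c:2]cc(cc1S(=O)(/N=c1/n(C)c(c(s1)C(C)(C)C)C)=O)Cl`

How close do C7 and C2 stand at the transition state of this ring closure, and what does reaching that geometry cost?

The reaction as drawn is `O(C[CH:6]=[CH2:7])c1[c:2]cc(cc1S(=O)(/N=c1/n(C)c(c(s1)C(C)(C)C)C)=O)Cl>>c1c(c[c:2]2[CH2:7][CH:6]COc2c1S(=O)(/N=c1/n(C)c(c(C(C)(C)C)s1)C)=O)Cl`. What happens here is an attack of an aryl radical on an allyl group that closes a six-membered ring.

In the reactant, C2 is the radical carbon of the benzene ring. The ring carbon beside it bears the ether oxygen, and the next ring carbon bears the sulfonyl group. The oxygen is attached to a methylene group, which carries C6, and C6 is doubly bonded to the terminal carbon C7. One new bond appears in the drawing: C7-C2 forms. The new ring runs through the ether oxygen and the methylene carbon. C7-C6 falls to a single bond, and the product carries its radical centre on C6.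

Two questions arise from the drawing. What length does the forming bond have at the transition state? And does C7-C6 there look like the double bond of the reactant or the single bond of the product?

For the alkene bond, the computation returns C7-C6 of length 1.32 Å at the path's reactant end. The two changing bonds then appear as C7-C2 at 2.33 Å in the transition structure, beside a C7-C6 separation of 1.34 Å at the saddle. The finished ring has C7-C2 measuring 1.51 Å at the path's product end and C7-C6 at 1.49 Å at the path's product end.

Now the energies: gas-phase electronic energy is meant, measured from the reactant-side minimum. The origin of coordinates and energies is the neural network potential OrbMol v2.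

How high is the climb to this geometry? The step comes out with a 7.9 kcal/mol barrier. And where does the step finish? The calculation assigns it a reaction energy of -37.2 kcal/mol, between the two end minima. The barrier is that of a single initial conformer. The potential aims to copy ωB97M-V/def2-TZVPD.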